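What becomes of this nitrile oxide and this alkyne, atom by atom?

Let us begin with the groups on the reacting atoms, as the drawing has them: `FC(F)(F)[C:3]#[N+:9][O-:1].CC[C:6]#[C:8]C(=O)OC>>CC[c:6]1[o:1][n:9][c:3](C(F)(F)F)[c:8]1C(=O)OC`. C3 of the nitrile oxide carries a trifluoromethyl group. In the alkyne, C6 carries an ethyl group and C8 carries a methyl ester, attached through its carbonyl carbon. The step drawn here, read from left to right, is a 1,3-dipolar cycloaddition of a nitrile oxide to an alkyne.

Now take each molecule in turn. The nitrile oxide is an unbranched chain of C3, N9 and O1, with a triple bond between C3 and N9, a formal plus charge on N9 and a formal minus charge on O1. The alkyne is an open chain with its triple bond between C6 and C8 and with no formal charges. The product is one neutral molecule, an isoxazole, whose ring of five atoms runs O1, N9, C3, C8, C6 and back to O1.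

Two bonds are new on the product side. C3-C8 forms between the carbon of the nitrile oxide and the alkyne carbon bearing the ester, and O1-C6 forms between the oxygen of the nitrile oxide and the alkyne carbon bearing the ethyl group. The triple bonds C3-N9 and C8-C6 are gone from the product, where each is a ring bond, and the formal charges on N9 and O1 are gone as well. O1 has one neighbour on the reactant side and two on the product side, while C3, C6 and C8 each have two on the reactant side and three on the product side.

The energies are electronic, in the gas phase; reaction energies are differences between the separate, relaxed molecules of the two sides; the geometries come from B3LYP-D3(BJ)/def2-SVP and stay the same at both levels. This step's reaction energy reads -92.4 kcal/mol at M06-2X/def2-TZVP and -96.4 kcal/mol at ωB97M-V/def2-TZVP: a shift of -4.0 kcal/mol. For this class (373 counted steps), the shift has its median at -4.8 kcal/mol; -5.6 kcal/mol to -4.0 kcal/mol holds eight of ten; this step is among those counted and lies at the upper end of that span. For a further step of this class, the estimate of the reaction energy at ωB97M-V/def2-TZVP is the value at M06-2X/def2-TZVP less 4.8 kcal/mol, with a margin of 0.8 kcal/mol (how far that span reaches from its median); that margin is on the change of level alone. Applied to this step, the rule turns -92.4 kcal/mol into -97.2 kcal/mol (less 4.8 kcal/mol), where ωB97M-V/def2-TZVP gives -96.4 kcal/mol; the two values lie 0.8 kcal/mol apart, inside the margin; if the 4.8 kcal/mol is left out, the gap comes to 4.0 kcal/mol.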